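The forecaster could see the drawn structures and the bonds that change, and it saw no calculated number at all. The drawing is this: `C1N2C(=O)N([C@@H]1C=C(C)[C@H]2C(N)=O)O[C@H]([C:1](=O)[O-:3])F.[CH3:9][Cl:5]>>C1(=O)N(O[C@H]([C:1]([O:3][CH3:9])=O)F)[C@H]2CN1[C@@H](C(C)=C2)C(N)=O.[Cl-:5]`. In kind, the step is a substitution of halide by a carboxylate. On the left, the substrate carries a carboxylate at the end of its side chain, with C1 as the carboxylate carbon and O3 as the oxygen that bears the negative charge. The chloromethane offers its methyl carbon C9, which carries Cl5. Between the two sides, O3-C9 forms and C9-Cl5 breaks, which gives a methyl ester and chloride.

The forecaster pictured O3 attacking C9 from the back, with chloride leaving on the opposite side. The forecaster reasoned that this carboxylate would be a weak nucleophile, since its charge would be shared over two oxygens. It also thought that the fluorine and the oxygen on the neighbouring carbon would pull electron density away. The forecaster judged that the step should be only mildly downhill and gain little driving force. The forecaster argued that any attraction between the partners that was partly lost at the saddle point would raise the barrier further. The forecaster guessed a single value for the barrier from these reasons. The forecaster reasoned that a poor nucleophile in a slightly downhill step would leave both bonds stretched at the saddle point. It expected C9-Cl5 to stand beyond its normal length and O3-C9 beyond a normal ester bond, and it guessed a value for each.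

Now the calculation. The origin of both energies and geometries is OrbMol v2, which is a neural network potential. Gas-phase electronic energy is meant, counted from the partners' complex, unless noted. For this step the calculation returns a barrier of 17.6 kcal/mol. The blind guess of 23.0 kcal/mol for the barrier ended up 5.4 kcal/mol too high. The barrier comes from one starting conformer.

Next comes the geometry around the methyl carbon. GFN2-xTB gave both the charges and the Wiberg bond orders. At C9 the computed structure has O3-C9-Cl5 at 176° at the saddle point. The two bonds at C9 show O3-C9 with a bond order of 0.34 in the transition state and C9-Cl5 with a bond order of 0.53. On the carboxylate side there is C1-O3 with a bond order of 1.43. As for the two partners, the substrate has given up charge at the saddle point, and the chloromethane has taken up charge at the saddle point.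

The lengths come now. The chloromethane part of the reactant has a C9-Cl5 distance of 1.81 Å at the path's start. Against that, the computation finds a C9-Cl5 length of 2.27 Å in the transition structure. The forecast of 2.17 Å for C9-Cl5 was 0.10 Å too short. The ester in the product has O3-C9 of length 1.46 Å at the path's end. Beside that stands O3-C9 measuring 1.99 Å in the transition structure. The forecast of 1.97 Å for O3-C9 came out 0.02 Å too short. The potential imitates ωB97M-V with def2-TZVPD.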